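Notes on one step, so I can come back to it later. The forecaster saw the structures, the list of bonds that change, the level, the medium and the question asked. It saw no number from the calculation: no energy, no distance, no bond order, no charge. Everything it offered had to come from the drawing.

The reaction as drawn is `COC[C:8]1=[CH:1][CH:3]=[CH:2][C@H:7]1[B:6](C)C>>COC[C:8]1=[CH:7][C@H:2]([B:6](C)C)[CH:3]=[CH:1]1`.

The step drawn here, read from left to right, is a [1,5]-sigmatropic shift of a boryl group around a cyclopentadiene ring.

Reading the drawing: the ring has five carbons, in the order C7, C8, C1, C3, C2 and back to C7. In the reactant C7 is the saturated ring carbon, and it carries the dimethylboryl group and a hydrogen. C8, its neighbour, carries the methoxymethyl group. The ring double bonds are C1-C8 and C2-C3, and the single bond C3-C1 joins them. In the product boron is bonded to C2, the other ring neighbour of C7, and C2 is now the saturated carbon. B6-C7 breaks and B6-C2 forms. C7-C8 and C3-C1 each rise to a double bond, while C2-C3 and C1-C8 each drop to a single bond. The methoxymethyl group stays on C8, and boron keeps both methyl groups.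

The forecaster reasoned that the empty p orbital on boron could overlap with the ring pi system. It pictured boron bridging C7 and C2 at the transition state, partly bonded to both. The five ring carbons would share the remaining electron density as a delocalised fragment. The forecaster argued that such a bridged, electron-deficient transition state should be stabilised, and that the barrier should be low. It expected the bond being broken and the bond being formed to be stretched to a similar extent, beyond a normal single bond. It expected B6-C7 to come out slightly shorter than B6-C2. The forecaster mistakenly reasoned that the methoxymethyl group stands at a diene terminus on both sides of the arrow, though in the product C8 is an internal carbon of the diene. On the forecaster's premise, the two ends should then lie close in energy. It expected a central transition state, with neither bond clearly ahead of the other. From all of this it guessed a figure for the barrier.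

Height of the step next, with the convention written down once: barriers are counted from the reactant at its lowest located minimum; unless something else is named they are given in electronic energy, in the gas phase, at ωB97M-V/def2-TZVP//B3LYP-D3(BJ)/def2-SVP. The step costs a 5.2 kcal/mol barrier in electronic energy above the reactant at its lowest located minimum at ωB97M-V/def2-TZVP//B3LYP-D3(BJ)/def2-SVP in the gas phase. The blind forecast of 11.0 kcal/mol for the barrier in electronic energy above the reactant at its lowest located minimum at ωB97M-V/def2-TZVP//B3LYP-D3(BJ)/def2-SVP in the gas phase came out 5.8 kcal/mol too high.

On to the boron-carbon distances, one end at a time. The optimised reactant has a B6-C7 distance of 1.61 Å at the reactant end of the path. Next comes a B6-C7 distance of 1.79 Å at the transition state, and the forecast of 1.84 Å for B6-C7 came out 0.05 Å too long, which counts as a hit. On the arriving side the structure has a B6-C2 distance of 1.77 Å, and the forecast of 1.88 Å for B6-C2 came out 0.11 Å too long, which counts as a hit. Boron then ends with a B6-C2 distance of 1.61 Å at the product end of the path.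

Distances alone leave the bonding open, so bond orders and charges come in here. Charges are IAO charges and bond orders are Wiberg bond orders in the IAO basis, at B3LYP-D3(BJ)/def2-SVP. The two boron-carbon contacts appear as B6-C2 with a bond order of 0.56 at the transition state and B6-C7 with a bond order of 0.51.

What does the ring do while boron travels? The two ring bonds that end up double come in at C7-C8 with a bond order of 1.28 and C3-C1 with a bond order of 1.47. The two that end up single stand at C2-C3 with a bond order of 1.27 and C1-C8 with a bond order of 1.39.

Now the charges on the three reacting atoms, each atom at both points of the path. For boron the calculation pairs B6 with a charge of 0.35 e at the reactant end of the path with B6 with a charge of 0.28 e at the transition state. The carbon it leaves pairs C7 with a charge of -0.24 e at the reactant end of the path with C7 with a charge of -0.20 e at the transition state. The carbon it reaches pairs C2 with a charge of -0.15 e at the reactant end of the path with C2 with a charge of -0.20 e at the transition state.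

How far have the two boron-carbon bonds come? B6-C2 has made 59% of its change in bond order, and B6-C7 has made 50% of its change in bond order. On average the two forming and breaking bonds stand at 54% of their change in bond order. The blind forecast that the transition state would be central holds: this is a central transition state.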